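Faced with `c1c2c(n(c(c2)C(N2CCc3cc(ccc3C2)CN(C)C)=O)C)cnc1[C:5]#[CH:2].[N-:8]=[N+:1]=[N:7]Cc1ccc(cc1)F>>c1(cc2cc(n(C)c2cn1)C(N1CCc2c(ccc(CN(C)C)c2)C1)=O)-[c:5]1[n:7]([n:1][n:8][cH:2]1)Cc1ccc(F)cc1`, the forecaster thought of what the two reactants must pay before any bond can form. In kind, the step is a cycloaddition of an azide to a terminal alkyne that gives the 1,5-triazole. The forecaster was shown the drawings, the changing bonds, the method and the questions, but no number.

What can be read off the drawing? The substrate carries the triple bond on a pyridine ring, with C5 bonded to that ring and C2 bearing the hydrogen. In the fluorobenzyl azide, N7 is bonded to the methylene carbon of the benzyl group, and the chain runs on through N1 to the terminal N8. Two bonds form: C2-N8 and C5-N7.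

What has to be known first is the height of the barrier. The forecaster reasoned that the azide must bend strongly and that the alkyne must distort as well. It argued that the stability of the new ring should be only partly felt at the transition state. The forecaster thought that the electron-poor pyridine ring should polarise the triple bond and help somewhat. It judged that the benzyl group should cost some energy beside the heteroaryl substituent. The forecaster assumed that attraction between the fluorobenzyl ring and the large ring system should stabilise the reactants lying together. Part of that attraction would be lost at the compact saddle point, and that loss should add to the barrier. From these points the forecaster inferred one figure for the barrier.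

Next, how long should each new bond be at the saddle point? The forecaster reasoned that C2-N8 should be the shorter, with an unencumbered C2 at the electrophilic end of the alkyne and an unencumbered N8. It expected C5-N7 to be the longer, with the ring on C5 and the benzyl group on N7 hampering that bond.

So how high is the barrier? The source of both energies and geometries is the neural network potential OrbMol v2. The potential imitates ωB97M-V/def2-TZVPD. A small network trained on related steps at the potential's target DFT level corrected geometries and energies alike. Values are gas-phase electronic energy, counted from the two partners' complex. The calculation finds a 25.2 kcal/mol barrier, and the blind forecast of 21.0 kcal/mol for the barrier turned out 4.2 kcal/mol too low. For the step as a whole there is a reaction energy of -67.6 kcal/mol, between the minima at either end. Only one starting arrangement and conformer of the partners was followed.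

What about C2-N8? The product has C2-N8 measuring 1.35 Å at the product end of the path, and the saddle point has C2-N8 of length 2.10 Å at the saddle point. The guess of 2.05 Å for C2-N8 lay 0.05 Å too short.

What can be said of the bonds beyond their lengths? GFN2-xTB supplied both the charges and the Wiberg bond orders. The computed saddle point has C2-N8 with a bond order of 0.30 at the transition state, beside C2-C5 with a bond order of 2.54 and N1-N8 with a bond order of 2.05. The same structure carries C5-N7 with a bond order of 0.22 and N7-N1 with a bond order of 1.48.

That leaves the length of C5-N7. The product has C5-N7 at 1.35 Å at the path's end, and the transition state has C5-N7 of length 2.19 Å at the saddle point. The forecast of 2.30 Å for C5-N7 lay 0.11 Å too long.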